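Student: What does it take to get from left to right in `COC(=O)C[N+:8]([CH-:4][C:2](C)=[CH2:9])=[CH2:6]>>COC(=O)C[N:8]1[CH:4]=[C:2](C)[CH2:9][CH2:6]1`?

Tutor: How far has the new bond come by the time the system reaches its transition state? Start with the drawing, and we will work toward that point.

As drawn, from left to right, this step is a 1,5-electrocyclisation of a C-vinyl azomethine ylide.

On the left, N8 carries the positive charge and a double bond to the methylene carbon C6. N8 is also bonded to C4, which carries the negative charge, and to a methylene group that bears the ester group. C4 is bonded to C2, which holds a methyl group and a double bond to the methylene carbon C9. So the chain runs C6, N8, C4, C2, C9, with a methylene carbon at each end.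

The product on the right is a five-membered ring with one nitrogen in it and no formal charges. The drawing has one new bond: C6-C9 forms between the two chain ends. In the same step N8-C6 drops to a single bond, C2-C9 drops to a single bond, and C4-C2 rises to a double bond.

Now go to the saddle point, which has a single imaginary frequency of 376i cm-1. How close are the two ends there? The calculation places C6-C9 at 2.49 Å at the transition state, set against C6-C9 at 1.54 Å at the product end of the path.

To follow the bonds in numbers, note that the charges are IAO charges and the bond orders are of Wiberg's kind, in the IAO basis, at B3LYP-D3(BJ)/def2-SVP. For the new bond, C6-C9 has covered 31% of the way to its product bond order at the transition state, with a bond order of 0.42 for C6-C9.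

And what of the bonds along the chain? The optimised structure has a bond order of 1.29 for N8-C6, a bond order of 1.44 for C2-C9 and a bond order of 1.46 for C4-C2.

What happens to the charges on the two ends as they meet? At C6 the calculation has a charge of -0.35 e on C6 at the reactant end of the path and then a charge of -0.27 e on C6 at the transition state. At C9 it has a charge of -0.36 e on C9 at the reactant end of the path and then a charge of -0.36 e on C9 at the transition state.

Where does this point lie between reactant and product? This is an early transition state. Does anything interrupt the way there? The path has a single stage.

That leaves the energies, so how high is the climb, and where does the step end? Here, what follows is electronic energy at ωB97M-V/def2-TZVP on geometries from B3LYP-D3(BJ)/def2-SVP in the gas phase, with each barrier counted from the reactant at its lowest located minimum, wherever nothing else is named. The calculation gives a barrier that comes to 9.5 kcal/mol above the reactant at its lowest located minimum, in electronic energy at ωB97M-V/def2-TZVP//B3LYP-D3(BJ)/def2-SVP in the gas phase. The step closes with a reaction energy that comes to -47.3 kcal/mol between the reactant and the product, each at its lowest located minimum, in electronic energy at ωB97M-V/def2-TZVP//B3LYP-D3(BJ)/def2-SVP in the gas phase.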